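The forecaster in this case had the structures, the bonds that change, the level and the medium before it, and it had no number from the calculation: no energy, no distance, no bond order and no charge. The step is `Fc1cccc(-c2ccc[n:2][c:9]2[N:4]=[N+:1]=[N-:6])c1>>Fc1cccc(-c2ccc[n:2]3[n:6][n:1][n:4][c:9]23)c1`. The step drawn here, read from left to right, is an azide-tetrazole ring closure.

The drawing alone shows a good deal. In `[N-:6]=[N+:1]=[N:4][c:9]1[n:2]cccc1-c1cccc(F)c1` the azide chain runs from C9 through N4 and N1 to N6, and C9 is bonded to the ring nitrogen N2. The fluorophenyl group stands on the ring carbon bonded to C9. The bond drawn as forming is N2-N6, so the end of the chain closes back onto the ring nitrogen. The drawn product `Fc1cccc(-c2cccn3nnnc23)c1` carries a five-membered ring fused to the six-membered ring that held the azide.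

From these structures the forecaster built its case. The forecaster reasoned that the short link between the reacting atoms would keep the cost of reaching the transition state small. It expected the main work to be the bending of the azide chain and the disturbance of the six-membered ring. The forecaster judged that the fluorophenyl group would stand clear of the forming bond and would add only slightly to the barrier. The forecaster inferred a figure for the barrier from these considerations. The forecaster expected the new bond to remain long at the transition state with the azide only partly bent. The forecaster pictured N2-N6 at a length between the product bond and the contact in the reactant. The forecaster concluded that the transition state would be central.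

The energies come next. In what follows, energies are given in electronic energy at ωB97M-V/def2-TZVP//B3LYP-D3(BJ)/def2-SVP in the gas phase, unless something else is named, and a barrier is counted from the reactant at its lowest located minimum. The calculation places the step at a reaction energy of -5.7 kcal/mol in electronic energy between the separate, relaxed molecules of the two sides at ωB97M-V/def2-TZVP//B3LYP-D3(BJ)/def2-SVP in the gas phase. For the climb itself, the calculation gives a barrier in electronic energy above the reactant at its lowest located minimum at ωB97M-V/def2-TZVP//B3LYP-D3(BJ)/def2-SVP in the gas phase that comes to 19.8 kcal/mol. The blind forecast of 22.0 kcal/mol for the barrier in electronic energy above the reactant at its lowest located minimum at ωB97M-V/def2-TZVP//B3LYP-D3(BJ)/def2-SVP in the gas phase was 2.2 kcal/mol too high.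

The geometry is the second question. The transition state carries a single imaginary frequency of 268i cm-1. The closed ring holds an N2-N6 distance of 1.35 Å at the product end of the path. In the optimised saddle structure, the two nitrogen atoms stand at an N2-N6 distance of 2.02 Å at the transition state. The forecast of 1.95 Å for N2-N6 was 0.07 Å too short, which counts as a hit.

The course of the path comes into view once the bonding is examined. Along the path the bonds change in one stage. For the electronic description, charges are IAO charges and bond orders are Wiberg bond orders in the IAO basis, at B3LYP-D3(BJ)/def2-SVP. The ring nitrogen shows N2 with a charge of -0.31 e at the reactant end of the path and N2 with a charge of -0.19 e at the transition state. For the terminal azide atom, the pair is N6 with a charge of -0.13 e at the reactant end of the path and N6 with a charge of -0.07 e at the transition state.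

The bonds themselves can then be read at the saddle point. The forming bond has an N2-N6 bond order of 0.42, beside a C9-N4 bond order of 1.16 and an N1-N6 bond order of 2.11. N2-N6 has covered 34% of the way to its product bond order. That leaves the look of the transition state as a whole. The blind forecast that the transition state would be central does not hold: this is an early transition state.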